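Which bonds are made and broken in the step `[CH:9]#[N+:4][S-:7].CC[C:3](C1CC1)=[O:2]>>CC[C@:3]1(C2CC2)[S:7][N:4]=[CH:9][O:2]1`, and what margin belongs on the barrier of a further step of its class?

As drawn, from left to right, this step is a 1,3-dipolar cycloaddition of a nitrile sulfide to a carbonyl group.

C9-O2 and S7-C3 have to be made, and the drawing shows two bonds forming with none breaking outright. The nitrile sulfide is a chain of three heavy atoms. C9 carries one hydrogen and is triply bonded to N4, which bears the formal positive charge, and S7 stands at the far end of the chain, singly bonded to N4 and bearing the formal negative charge. The partner is a ketone: its carbonyl carbon C3 is double bonded to O2 and carries an ethyl group and a cyclopropyl group. O2 attaches to C9 at one end of the chain, and C3 attaches to S7 at the other. O2-C3 drops to a single bond, and C9-N4, triple in the reactant, is drawn double in the product. The formal charges are gone from the product, a five-membered ring running C3, S7, N4, C9, O2. C3 now bears four different substituents and is drawn with a defined configuration.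

The geometries are those optimised in the gas phase, and a solvent model enters by single-point energies on them; every barrier is taken from the separated molecules; the level is B3LYP-D3(BJ)/def2-SVP throughout, and the kind of energy is electronic. For this step the calculation gives a barrier of 6.9 kcal/mol in the gas phase and of 10.9 kcal/mol in a conductor-like polarizable continuum model of acetonitrile: a change of +4.0 kcal/mol. With 49 steps of this class counted, eight of ten shifts lie from +2.1 kcal/mol to +5.4 kcal/mol, around a median of +3.8 kcal/mol; this step belongs to those counted and lies within that span. For a further step that belongs to this class, the class's rule gives that step's barrier in the conductor-like model of acetonitrile as the one in the gas phase plus 3.8 kcal/mol; the margin on that is 1.7 kcal/mol, the span's greatest distance from the median; the margin tells how well the one medium's barrier can stand in for the other's, nothing on the continuum model's accuracy. With this step's own numbers the rule reads 6.9 kcal/mol plus 3.8 kcal/mol, or 10.7 kcal/mol, while the conductor-like model of acetonitrile gives 10.9 kcal/mol, so that 0.2 kcal/mol lies between the two, inside the margin; had nothing been added, 4.0 kcal/mol would lie between the two.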